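`COC(=O)[N-:2]/[N+:6](C)=[N:8]/C.c1cc([C:5]#[CH:1])co1`

What happens to the barrier of this ring closure when the methoxycarbonyl group on N2 is swapped for a trifluoroacetyl group?

Start with what is drawn. The methoxycarbonyl member begins from `C/[N:8]=[N+:6](\C)[N-:2]C(=O)OC`, the trifluoroacetyl member from `C/[N:8]=[N+:6](\C)[N-:2]C(=O)C(F)(F)F`, and each meets the alkyne `[CH:1]#[C:5]c1ccoc1`. N2 carries the acyl group, N6 and N8 each carry a methyl group, C5 carries the furan ring and C1 carries a hydrogen. N2-C5 and N8-C1 are the two new bonds, and they close a five-membered ring. The group that varies sits directly on an atom that gains a bond.

From these structures the forecaster reasoned that the barrier would depend on how available the electron density on N2 would be. The methoxy oxygen should feed electron density into the carbonyl and temper its pull on N2. The forecaster argued that the trifluoromethyl group would make its carbonyl draw the N2 lone pair in much more strongly. That pull should stabilise the reactant and weaken its interaction with the alkyne. The forecaster expected the methoxycarbonyl member to have the lower barrier and the trifluoroacetyl member to be slower by a clear margin. It reasoned that the size of the gap would depend on how sensitive a concerted pericyclic step would be to substituent polarity.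

Energies are given in electronic energy at ωB97M-V/def2-TZVP//B3LYP-D3(BJ)/def2-SVP in the gas phase, unless something else is named, and a barrier is counted from the separated molecules. On the ordering of the two members, the blind forecast that the methoxycarbonyl member would have the lower barrier holds: the barrier in electronic energy above the separated molecules at ωB97M-V/def2-TZVP//B3LYP-D3(BJ)/def2-SVP in the gas phase for the trifluoroacetyl member, 15.8 kcal/mol, is higher than that for the methoxycarbonyl member, 11.1 kcal/mol. The blind forecast of 2.0 kcal/mol for the gap by which the methoxycarbonyl member would lie below the other, both barriers taken in electronic energy above the separated molecules at ωB97M-V/def2-TZVP//B3LYP-D3(BJ)/def2-SVP in the gas phase, came out 2.7 kcal/mol too small. In the calculation, the barrier in electronic energy above the separated molecules at ωB97M-V/def2-TZVP//B3LYP-D3(BJ)/def2-SVP in the gas phase of the methoxycarbonyl member lies 4.7 kcal/mol below that of the trifluoroacetyl member.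

Now the transition states. By bond order is meant the Wiberg bond order in the IAO basis, by charge the IAO charge, at B3LYP-D3(BJ)/def2-SVP. The transition state is early in both members. The two members are about the same in the mean share of their change in bond order that the two forming bonds have made, the charge on N8, the charge on N2 and the charge on C5, all at the transition state.

Next come the two forming bonds, N2-C5 beside the acyl group and N8-C1 at the other end of the chain. For the trifluoroacetyl member, N8-C1 is further along than N2-C5 at the transition state of the trifluoroacetyl member. How evenly do the two bonds change? The synchronicity at the transition state of the methoxycarbonyl member, 0.87, is larger than that at the transition state of the trifluoroacetyl member, 0.48. C1, the alkyne carbon bonding to N8, carries charge in both members: the charge on C1 at the transition state of the trifluoroacetyl member, -0.18 e, is more positive than that at the transition state of the methoxycarbonyl member, -0.21 e.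

The step ends in the five-membered ring, and there the reaction energy in electronic energy between the separate, relaxed molecules of the two sides at ωB97M-V/def2-TZVP//B3LYP-D3(BJ)/def2-SVP in the gas phase for the trifluoroacetyl member, -60.9 kcal/mol, and that for the methoxycarbonyl member, -61.6 kcal/mol, are about the same. The geometry's own level has its word too: the barrier in electronic energy above the separated molecules at B3LYP-D3(BJ)/def2-SVP in the gas phase for the methoxycarbonyl member, 5.3 kcal/mol, is lower than that for the trifluoroacetyl member, 6.7 kcal/mol.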